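In `c1ccc([C:8]([C:5]2=[C:9]([CH3:3])CCC2)=[O:6])cc1>>c1ccc(/[C:8](=[C:5]2\CCC[C:9]2=[CH2:3])[OH:6])cc1`, a methyl group, C3, sits on the ring alkene carbon C9, and a benzoyl group sits on the neighbouring alkene carbon C5, joined to it through the carbonyl carbon C8. As drawn, from left to right, this step is a [1,5] sigmatropic shift of hydrogen from a methyl group, cis to the carbonyl group, to the oxygen of an enone or enal, giving a dienol. The reactant is built on a five-membered carbon ring, in which C9-C5 is the double bond and three methylene groups link C9 back to C5. C8 bears O6 as its carbonyl oxygen and carries a phenyl ring. C3 bears three hydrogens, one of which is H3. The atoms C3, C9, C5, C8 and O6 make a chain of five, with H3 on one end and a bare oxygen on the other. The H3-C3 bond breaks and the H3-O6 bond forms. C3-C9 rises to a double bond, and C5-C8 rises to a double bond. C9-C5 drops to a single bond, and C8-O6 drops to a single bond. New in the product are a terminal methylene group at C3 and a hydroxyl group at C8, which now bears H3 through O6. Both barriers are electronic energies in the gas phase, counted from the reactant at its lowest located minimum, on geometries from B3LYP-D3(BJ)/def2-SVP. At B3LYP-D3(BJ)/def2-SVP this step's barrier is 28.2 kcal/mol, at ωB97M-V/def2-TZVP 31.9 kcal/mol: a move by +3.7 kcal/mol. Of its class 225 steps are computed alike: for them that move has a median of +2.9 kcal/mol, and eight of ten lie between +2.1 kcal/mol and +3.7 kcal/mol: this step lies at the upper edge of that span. The class's median added to the barrier at B3LYP-D3(BJ)/def2-SVP estimates the barrier at ωB97M-V/def2-TZVP for a next step computed alike, 0.8 kcal/mol being the allowance: no fewer than eight of ten counted steps lay within the allowance. Left as they are, this step's two barriers are 3.7 kcal/mol apart; the class's median added gives a sum of 31.1 kcal/mol, 0.8 kcal/mol away: within the allowance. This step is one of the 225 steps counted.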